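The reaction `c1n[c:5](C2CCC2)[n:8][n:9][cH:6]1.CCO[C:3]#[CH:4]>>CCO[c:3]1[cH:6]cn[c:5](C2CCC2)[cH:4]1.[N:8]#[N:9]` calls for two new carbon-carbon bonds, C6-C3 and C5-C4, and for the breaking of two carbon-nitrogen bonds, C6-N9 and N8-C5. The step drawn here, read from left to right, is a Diels-Alder reaction of a triazine or pyridazine with an alkyne in which dinitrogen leaves in the same kinetic step. From the saddle point the path followed at this level leads down to the aromatic ring and dinitrogen and passes the bicyclic adduct's geometry without stopping at a minimum. The left side holds two molecules. The triazine is a six-membered ring of three carbons and three nitrogens, and its ring runs from C6 through N9, N8 and C5 to an unlabelled nitrogen and then an unlabelled carbon that closes back onto C6. C5 and C6 stand opposite each other in this ring. C5 carries a cyclobutyl group, attached through one of that group's ring carbons, and C6 carries a hydrogen. N8 and N9 are neighbours and carry no substituent. The second molecule is an alkyne whose triple bond joins C3 and C4; C3 carries an ethoxy group through its oxygen, and C4 carries a hydrogen. The right side also holds two molecules. One is a pyridine, whose six ring atoms are two from the alkyne, C3 and C4, and four from the triazine, C5, C6 and the unlabelled carbon and nitrogen. C3-C4, a triple bond in the alkyne, is a ring bond of the pyridine. The ethoxy group on C3 stands opposite the ring nitrogen, and the cyclobutyl group on C5 stands next to it. The other molecule is dinitrogen, in which N8 and N9 are joined by a triple bond. Electronic energies in the gas phase are used throughout; a reaction energy is the difference between the separate, relaxed molecules of the two sides; the geometries come from B3LYP-D3(BJ)/def2-SVP and stay the same at both levels. At B3LYP-D3(BJ)/def2-SVP this step's reaction energy is -107.3 kcal/mol; at ωB97M-V/def2-TZVP it is -110.0 kcal/mol; the shift is -2.7 kcal/mol. For this class (156 counted steps), the shift has a median of -2.1 kcal/mol, eight of ten from -3.2 kcal/mol to -1.1 kcal/mol; this step, one of those counted, lies inside that span. For a further step of this class, take 2.1 kcal/mol off the value at B3LYP-D3(BJ)/def2-SVP, and the result estimates that step's reaction energy at ωB97M-V/def2-TZVP, usually to within 1.1 kcal/mol (how far that span reaches from its median); it is the shift's spread that the margin measures: how near either level comes to the true value is another matter. Applied to this step, the rule turns -107.3 kcal/mol into -109.4 kcal/mol (less 2.1 kcal/mol), against -110.0 kcal/mol at ωB97M-V/def2-TZVP, a gap of 0.6 kcal/mol, inside the margin.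

How often such an estimate holds was counted on some computed cases of the class; for further cases it may hold less often.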